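`COC(=O)[C:9]#[N+:8][N-:3]C.C[C:4]#[C:7]c1ccoc1`

How do these two molecules become one ring, and what does the calculation say about the way there?

Let us begin with the bonds that have to be made: C9-C7 and N3-C4 are both new, and no bond is drawn as broken outright, as the reaction shows: `COC(=O)[C:9]#[N+:8][N-:3]C.C[C:4]#[C:7]c1ccoc1>>COC(=O)[c:9]1[n:8][n:3](C)[c:4](C)[c:7]1-c1ccoc1`. Now read the left side atom by atom. One molecule is `C[N-:3][N+:8]#[C:9]C(=O)OC`, where a chain of three atoms runs through C9, N8 and N3. C9 carries the ester group, and a triple bond joins it to N8. N8 bears a formal plus charge, while N3 bears a formal minus charge and a methyl group. Its partner is `C[C:4]#[C:7]c1ccoc1`, where a triple bond joins C4 and C7. C4 carries a methyl group, and C7 carries the furan ring.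

On the right stands `COC(=O)[c:9]1[n:8][n:3](C)[c:4](C)[c:7]1-c1ccoc1`. The atoms C9, N8, N3, C4 and C7 now make up a ring of five atoms, each substituent stays on the atom that carried it, and both formal charges are gone. C9-N8, N8-N3 and C7-C4 all stand in that ring.

As drawn, from left to right, this step is a 1,3-dipolar cycloaddition of a nitrile imine to an alkyne. The path has a single stage. What stays open is how high the climb is and where its top lies. To read the numbers, we need two conventions. For the energies, unless the sentence names something else, read every energy as electronic energy at B3LYP-D3(BJ)/def2-SVP in the gas phase and every barrier as measured from the complex of the two partners. For the bonds, the bond orders are of Wiberg's kind, in the IAO basis.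

How high is the climb? The calculation gives an 18.4 kcal/mol barrier above the complex of the two partners, in electronic energy at B3LYP-D3(BJ)/def2-SVP in the gas phase. Beside it stands a 19.4 kcal/mol barrier above the complex of the two partners, in electronic energy at ωB97M-V/def2-TZVP//B3LYP-D3(BJ)/def2-SVP in the gas phase.

Where does the transition state lie? 22% of the stretch of the path in which the bonds change lies before the transition state.

And where does it stand by bond order? The two forming bonds have made 17% of their change in bond order at the transition state, on average: by that measure (under 40% early, over 60% late) it is early; where it lies on the way, in per cent of the stretch, is another measure.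

Now let us follow the atoms along the path. Look at the pair C9 and C7, then at the pair N3 and C4. At 25% of the stretch of the path in which the bonds change, the electronic energy at B3LYP-D3(BJ)/def2-SVP in the gas phase is 18.2 kcal/mol above the complex of the two partners, with C9-C7 at 2.24 Å (bond order 0.27), N3-C4 at 2.41 Å (0.21).

Then take C9-C7 and N3-C4 again, at a second point on the path. At 75% of that stretch the energy is -32.4 kcal/mol, with C9-C7 at 1.58 Å (bond order 1.03), N3-C4 at 1.83 Å (0.86).

The path goes on beyond the point at 75% of that stretch: the energy there is still 63.8 kcal/mol above the minimum at the product end of the path. In the calculation, the step has a -96.2 kcal/mol reaction energy between the minima at the two ends of the path, in electronic energy at B3LYP-D3(BJ)/def2-SVP in the gas phase.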